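`CC(C)/[CH:5]=[S+:1]/[O-:4].C[C:3](C)=[CH:2]C=O>>CC(C)[C@@H:5]1[S:1][O:4][C:3](C)(C)[C@H:2]1C=O`

`CC(C)/[CH:5]=[S+:1]/[O-:4].C[C:3](C)=[CH:2]C(F)F>>CC(C)[C@@H:5]1[S:1][O:4][C:3](C)(C)[C@H:2]1C(F)F`

The pair shown is made of two reactions of a single class: from left to right as drawn, a 1,3-dipolar cycloaddition of a sulfine (a thiocarbonyl oxide) to an alkene each time.

One swap separates the two structures: the formyl group of the formyl member is a difluoromethyl group in the difluoromethyl member, a carbon with one hydrogen and two fluorines in place of a carbon with one hydrogen and a double-bonded oxygen. Left-hand side, each member: two separate molecules. One is the sulfine, with C5 double-bonded to S1, O4 on S1, a formal plus on S1, a formal minus on O4, and an isopropyl group and one hydrogen on C5. The other is the alkene, with C2 double-bonded to C3, two methyl groups on C3, and on C2 one hydrogen and the group that varies. Right-hand side, each member: one molecule, a five-membered ring running C5, S1, O4, C3, C2 and back to C5, with no formal charges. Two bonds form, C5-C2 and O4-C3. C5-S1 drops to a single bond, and C2-C3 drops to a single bond. The varied group sits directly on C2, an atom whose bonds change, on both sides of each reaction.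

Structures are not part of the comparison: reactants and products are the gas-phase ones in both media; a difference of 1.0 kcal/mol or less is too close to call; above that, the lower reaction energy is the more negative or less positive one; for both members the reaction energy is taken between the separate, relaxed molecules of the two sides, right-hand side less left-hand side; the level B3LYP-D3(BJ)/def2-SVP and electronic energy are common to the four reaction energies.

For the reaction energy in the gas phase the calculation returns -41.7 kcal/mol for the formyl member and -49.1 kcal/mol for the difluoromethyl member; the difference comes to 7.4 kcal/mol, and the lower value belongs to the difluoromethyl member.

In a conductor-like polarizable continuum model of acetonitrile the formyl member shows a reaction energy of -38.2 kcal/mol, the difluoromethyl member one of -44.5 kcal/mol; the difference comes to 6.3 kcal/mol, and the lower value belongs to the difluoromethyl member.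

Subtracting the formyl member's reaction energy from the difluoromethyl member's gives the energy of a formal exchange: the difluoromethyl member's reaction forwards, the formyl member's backwards.

Putting the conductor-like model of acetonitrile in place of the gas phase shifts the formyl member's reaction energy by +3.5 kcal/mol and the difluoromethyl member's by +4.6 kcal/mol: the difference goes from -7.4 kcal/mol to -6.3 kcal/mol, a change of 1.1 kcal/mol.

The count for this class covers 480 pairs built from 376 reactions: the median shift of a reaction energy is 3.4 kcal/mol in size, the median change of a difference 0.6 kcal/mol; eight in ten differences change by 1.1 kcal/mol or less; for the 374 pairs that can be ranked in the gas phase, the ranking in the conductor-like model of acetonitrile is the same in 338, reversed in none and too close to call in 36; this pair was itself counted.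

Looking ahead to the next pair of this class, estimate the difference in the conductor-like model of acetonitrile by the one in the gas phase; eight times out of ten the two lie within 1.1 kcal/mol; the lower member stays the lower in 338 of 374 pairs that can be ranked; for a single reaction energy the median shift is 3.4 kcal/mol, two times the difference's 0.6 kcal/mol or more; agreement between the two settings is counted; the accuracy of the continuum model is a separate matter.

This pair's own difference changes by 1.1 kcal/mol between the two settings, within the rule's 1.1 kcal/mol; and the difluoromethyl member keeps the lower reaction energy from the gas phase to the conductor-like model of acetonitrile.

How often such an estimate holds was counted on some computed cases of the class; for further cases it may hold less often.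

The def2-SVP basis is too small for the bonds of oxidised sulfur. B3LYP-D3(BJ)/def2-SVP puts the gas-phase reaction energies too low: on the same geometries ωB97M-V/def2-TZVP gives -35.7 kcal/mol for the formyl member and -39.5 kcal/mol for the difluoromethyl member.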